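`C[C:9]1=[C:3](Br)[CH2:7][O:8][S@@:5](=O)[CH2:1]1>>C[C:9]([C:3](Br)=[CH2:7])=[CH2:1].O=[S:5]=[O:8]`

`COC(=O)[C:3]1=[C:9](C)[CH2:1][S@:5](=O)[O:8][CH2:7]1>>COC(=O)[C:3]([C:9](C)=[CH2:1])=[CH2:7].O=[S:5]=[O:8]`

As drawn, from left to right, either reaction is a retro-hetero-Diels-Alder loss of sulfur dioxide from a sultine to a diene.

One group separates the two structures: C3 carries a bromine atom in the bromo member and a methoxycarbonyl group, attached through its carbonyl carbon, in the methoxycarbonyl member. Everything else in the drawing is the same. Each reactant is a six-membered ring made of C1, C9, C3, C7, O8 and S5. C1 and C7 are methylene carbons, C9 and C3 share the ring double bond, C9 carries a methyl group, and S5 bears an oxygen outside the ring in addition to its ring bonds to C1 and O8. Two ring bonds break, C1-S5 and C7-O8, and no new bond joins atoms that were apart. The other ring bonds change in order: C1-C9 rises to a double bond, C3-C7 rises to a double bond, C9-C3 drops to a single bond, and O8-S5 rises to a double bond. The changed group sits directly on C3, which stays bonded to C9 and C7, and C3 is next to C7, an atom that loses its bond to O8. The products are sulfur dioxide, made up of S5, O8 and the outer oxygen, and an open-chain diene with its double bonds at C1-C9 and C3-C7, carrying the methyl group on C9 and the changed group on C3.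

Both levels use one set of geometries, optimised at B3LYP-D3(BJ)/def2-SVP; at 1.0 kcal/mol or less a gap counts as too close to call; the barriers are given in electronic energy, in the gas phase; the two barriers have the same kind of zero: the reactant at its lowest located minimum.

At B3LYP-D3(BJ)/def2-SVP one finds a barrier of 22.9 kcal/mol for the bromo member and of 18.9 kcal/mol for the methoxycarbonyl member; between the two lies a gap of 4.0 kcal/mol, the methoxycarbonyl member being the lower.

At B3LYP-D3(BJ)/def2-TZVP the calculation gives 18.5 kcal/mol for the bromo member and 15.3 kcal/mol for the methoxycarbonyl member: the methoxycarbonyl member has the lower barrier, by 3.2 kcal/mol.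

Set against B3LYP-D3(BJ)/def2-SVP, B3LYP-D3(BJ)/def2-TZVP moves the bromo member's barrier by -4.4 kcal/mol and the methoxycarbonyl member's by -3.6 kcal/mol; the methoxycarbonyl member's barrier less the bromo member's makes a gap of -4.0 kcal/mol before the change and of -3.2 kcal/mol after, a move of 0.8 kcal/mol.

Among 306 counted pairs that 266 reactions of the class form, the same change of level moves a barrier by 4.3 kcal/mol in the median and a pair's gap by 0.4 kcal/mol, sizes without sign; eight of ten gaps move by 0.9 kcal/mol or less; of the 158 pairs whose gap is called at B3LYP-D3(BJ)/def2-SVP, the order at B3LYP-D3(BJ)/def2-TZVP is the same in 141, the reverse in none and too close to call in 17; this pair is one of those counted.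

If a further pair of this class is in question, the gap at B3LYP-D3(BJ)/def2-TZVP is usually found within 0.9 kcal/mol of the gap at B3LYP-D3(BJ)/def2-SVP; a single barrier is another matter: its median move, 4.3 kcal/mol, is at least twice the gap's, 0.4 kcal/mol; these numbers are on the change of level alone, not on how true either level is.

With 0.8 kcal/mol, the move of this pair's gap lies within the allowance of 0.9 kcal/mol; the methoxycarbonyl member has the lower barrier at B3LYP-D3(BJ)/def2-SVP and at B3LYP-D3(BJ)/def2-TZVP alike: the order holds.

How often such an estimate holds was counted on some computed cases of the class; for further cases it may hold less often.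

Each member's transition state is the exo one; the endo paths are not compared here.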